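`Brc1ccc([C@@H:9]2[CH2:4][C@H:10]3[CH:6]=[CH:7][C@@H:3]2[CH:1]=[CH:5]3)cc1>>Brc1ccc([CH:9]=[CH2:4])cc1.[cH:10]1[cH:6][cH:7][cH:3][cH:1][cH:5]1` is the 4-bromophenyl member, and `N#CC[C@@H:9]1[CH2:4][C@H:10]2[CH:6]=[CH:7][C@@H:3]1[CH:1]=[CH:5]2>>N#CC[CH:9]=[CH2:4].[cH:10]1[cH:6][cH:7][cH:3][cH:1][cH:5]1` is the cyanomethyl member. The pair shown is made of two reactions of a single class: each time, from left to right as drawn, a retro-Diels-Alder loss of an alkene from a bicyclooctadiene to an arene.

Common to both members are the skeleton and every bond that changes. The left-hand side of each is one molecule, whose bridgehead carbons C3 and C10 are linked by three two-carbon bridges: C7 and C6, joined by a double bond; C1 and C5, likewise joined by a double bond; and C9 and C4, joined by a single bond. The right-hand side of each is two molecules: benzene, whose ring consists of C10, C6, C7, C3, C1 and C5, and an alkene built on C9 and C4. Two bonds break, C10-C4 and C3-C9, and the right-hand side has no bond between those atoms. C9-C4 rises to a double bond. C10-C6, C10-C5, C7-C3 and C3-C1, single on the left-hand side, gain double-bond character as bonds of the benzene ring. C6-C7 and C1-C5, double on the left-hand side, are aromatic ring bonds on the right-hand side.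

The one group that is changed stands on C9. In the 4-bromophenyl member it is a benzene ring attached through one carbon, with bromine at the opposite ring position; in the cyanomethyl member it is a methylene carbon carrying a cyano group. On the left-hand side the group sits directly on C9, an atom whose bonds change, and C9 is bonded to C3 and C4. On the right-hand side it sits on C9 of the alkene, next to C4, and the benzene formed carries no substituent in either member.

What is compared throughout is the electronic reaction energy in the gas phase; reaction energies are ranked with their signs, the more negative being the lower, and not ranked at 1.0 kcal/mol or less apart; the same structures, those optimised at B3LYP-D3(BJ)/def2-SVP, are used at both levels; a reaction energy is, for both members, the difference between the separate, relaxed molecules of the two sides, left-hand side subtracted from right-hand side. The reaction energies at B3LYP-D3(BJ)/def2-SVP are -8.7 kcal/mol (the 4-bromophenyl member) and -3.9 kcal/mol (the cyanomethyl member); the difference comes to 4.8 kcal/mol, and the lower value belongs to the 4-bromophenyl member. At B3LYP-D3(BJ)/def2-TZVP the 4-bromophenyl member shows a reaction energy of -14.5 kcal/mol, the cyanomethyl member one of -9.8 kcal/mol; the difference comes to 4.7 kcal/mol, and the lower value belongs to the 4-bromophenyl member. On paper, the cyanomethyl member's reaction forwards and the 4-bromophenyl member's backwards add up to an exchange, whose energy is the cyanomethyl member's reaction energy less the 4-bromophenyl member's. The shifts from B3LYP-D3(BJ)/def2-SVP to B3LYP-D3(BJ)/def2-TZVP are -5.8 kcal/mol (the 4-bromophenyl member) and -5.9 kcal/mol (the cyanomethyl member); that takes the difference from +4.8 kcal/mol to +4.7 kcal/mol: a change of 0.1 kcal/mol. From 110 reactions of this class 130 pairs were formed and counted: signs aside, the median is 6.1 kcal/mol for a reaction energy's shift and 0.3 kcal/mol for a difference's change, and 0.8 kcal/mol bounds the change in eight pairs out of ten; a lower member can be named at B3LYP-D3(BJ)/def2-SVP in 70 pairs: at B3LYP-D3(BJ)/def2-TZVP the same member is lower in 58, the other in none, and the call is too close in 12; this pair was itself counted for the class. Given a further pair from this class, no correction is applied: the difference at B3LYP-D3(BJ)/def2-SVP is taken over at B3LYP-D3(BJ)/def2-TZVP, and eight times out of ten that misses by 0.8 kcal/mol or less; in 58 of the 70 ranked pairs the lower member stays the same; single reaction energies are shifted at least twice as much, 6.1 kcal/mol against 0.3 kcal/mol in the median; agreement between the two settings is counted; the accuracy of either level is a separate matter. The rule, applied to this pair, misses by 0.1 kcal/mol, within the 0.8 kcal/mol allowed; the ranking is the same both times: the 4-bromophenyl member lies lower at B3LYP-D3(BJ)/def2-SVP and at B3LYP-D3(BJ)/def2-TZVP.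

How often such an estimate holds was counted on some computed cases of the class; for further cases it may hold less often.

With the geometries unchanged, a better level, ωB97M-V/def2-TZVP, gives reaction energies of -3.0 kcal/mol for the 4-bromophenyl member and +0.6 kcal/mol for the cyanomethyl member.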